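Trace the step `COC(OC)[C:3]1([C:7](=[O:5])[N-:4][Br:8])CCC1>>COC(OC)[C:3]1([N:4]=[C:7]=[O:5])CCC1.[Br-:8]` bond by bond, from the drawn structures through its transition state to its energy.

C3-N4 forms, while C3-C7 and N4-Br8 break. As drawn, from left to right, this step is a Hofmann rearrangement of an N-haloamide anion to an isocyanate and a halide ion. In the drawn anion, C3 is a member of a four-membered ring and carries a carbon with two methoxy groups as well as the carbonyl carbon C7. N4 sits between C7 and Br8 and bears the formal negative charge. C7-N4 rises to a double bond, and C7 ends up between N4 and O5 in the isocyanate group, while Br8 leaves as the free ion.

Three questions are open. Does an intermediate lie between the two ends, or do all these bonds change in a single passage? Which of the three drawn bonds has come furthest at the transition state? Where does the negative charge go?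

Along the path the bonds change in one stage. The path opens with a C3-C7 distance of 1.56 Å at the reactant end of the path and an N4-Br8 distance of 1.96 Å. The optimised saddle point has C3-N4 at 2.12 Å and C3-C7 at 1.79 Å and N4-Br8 at 2.55 Å at the transition state. The new bond reaches a C3-N4 distance of 1.44 Å at the product end of the path.

To compare the progress of the bonds, note that the charges are IAO charges and the bond orders are of Wiberg's kind, in the IAO basis, at B3LYP-D3(BJ)/ma-def2-SVP (with p functions on hydrogen). Here C3-N4 has covered 24% of the way to its product bond order at the transition state; C3-C7 has covered 43% of the way to its product bond order; N4-Br8 has covered 65% of the way to its product bond order. Along the path C3-N4 lags behind N4-Br8. On average the three forming and breaking bonds stand at 44% of their change in bond order at the transition state, and the transition state is central. The calculation assigns the step a synchronicity of 0.76 at the transition state.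

Now the charge on the departing atom and on its old partner. The anion has Br8 with a charge of -0.11 e at the reactant end of the path and N4 with a charge of -0.59 e. The saddle point has Br8 with a charge of -0.70 e at the transition state and N4 with a charge of -0.36 e.

What remains is the energy of the step. Unless the sentence names something else, read every energy as electronic energy with zero-point energy at B3LYP-D3(BJ)/def2-TZVP on geometries from B3LYP-D3(BJ)/ma-def2-SVP (with p functions on hydrogen) in a conductor-like polarizable continuum model of water and every barrier as measured from the minimum at the reactant end of the path; the geometries were optimised in that medium too. The calculation gives a 12.9 kcal/mol barrier above the minimum at the reactant end of the path, in electronic energy with zero-point energy at B3LYP-D3(BJ)/def2-TZVP//B3LYP-D3(BJ)/ma-def2-SVP (with p functions on hydrogen) in a conductor-like polarizable continuum model of water. Past the saddle point, the step ends with a reaction energy that comes to -45.4 kcal/mol between the minima at the two ends of the path, in electronic energy with zero-point energy at B3LYP-D3(BJ)/def2-TZVP//B3LYP-D3(BJ)/ma-def2-SVP (with p functions on hydrogen) in a conductor-like polarizable continuum model of water.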